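In the reactant `[H]/N=[C:7](/C=O)[O:2][CH:8]=O`, C7 is an imine carbon: it carries a double bond to a nitrogen that bears one hydrogen, a single bond to a formyl group, and a single bond to O2. O2 links C7 to C8, and C8 is the carbon of a formate unit, with H8 and a doubly bonded oxygen on it. The molecule is open-chain, and the three neighbours of C7 are all heavy atoms. The step as drawn is `[H]/N=[C:7](/C=O)[O:2][CH:8]=O>>[H]/N=[CH:7]/C=O.O=[C:8]=[O:2]`. The steps classed with this one are steps that start from one molecule, taken from two public data sets and computed anew; they share one pattern of bonds with it: a carbon-hydrogen bond forms, a carbon-hydrogen bond breaks, a carbon-oxygen bond breaks and a carbon-oxygen single bond becomes a double bond. The class takes in which changing bonds share an atom and leaves out all else in a structure; in size the members go up to 9 non-hydrogen atoms. The step turns one molecule into two. C8-H8 breaks and C7-H8 forms, so H8 changes its carbon. C7-O2 breaks as well, and the formate unit separates from the imine carbon. O2-C8 rises to a double bond. At the saddle point the reacting atoms C7, O2, C8 and H8 form a ring of four atoms. The products are the imine aldehyde `[H]/N=[CH:7]/C=O`, in which C7 now bears the former H8 where O2 stood, and carbon dioxide `O=[C:8]=[O:2]`, in which C8 bears two doubly bonded oxygens, O2 among them. In this class one molecule passes through the saddle point; its barriers here are measured from the minimum at the reactant end of the path, at B3LYP-D3(BJ)/def2-SVP, gas phase, on that level's own geometries and harmonic frequencies. Vibrations keep half a quantum each even at absolute zero: the zero-point energy; its change on the way to the saddle point goes into the barrier. This step has an electronic barrier of 59.5 kcal/mol; with zero-point energy it stands at 55.3 kcal/mol: a correction of -4.2 kcal/mol. 63 steps counted for the class: a median correction of -4.3 kcal/mol, four in five between -5.5 kcal/mol and -3.4 kcal/mol; this step's correction lies inside that range. The rule to carry over: electronic barrier less 4.3 kcal/mol gives the barrier with zero-point energy, within 1.2 kcal/mol for at least four in five counted steps. On this step the rule predicts 55.2 kcal/mol, the calculation finds 55.3 kcal/mol, 0.1 kcal/mol away, inside the margin.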